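Student: In `[H]/N=[C:6](C)/[N:7]=[N:1]\[O:9]C>>[H]/N=[C:6](\C)[O:9]C.[N:1]#[N:7]`, of the bonds that form or break, is it the bond between the methoxy oxygen and the nitrogen of the azo group that has come furthest at the transition state?

Tutor: The reactant `[H]/N=[C:6](C)/[N:7]=[N:1]\[O:9]C` is drawn as an imine carbon with a methyl group and an azo group, the azo group ending in a methoxy oxygen. The products are `[H]/N=[C:6](\C)[O:9]C` and `[N:1]#[N:7]`. C6-O9 forms, C6-N7 breaks, O9-N1 breaks, and the reacting atoms make a ring of four at the transition state. For the dinitrogen and the methyl imidate, at the product end of the path the product molecules lie side by side in one complex.

The Wiberg bond orders (IAO basis, at B3LYP-D3(BJ)/def2-SVP) of the bonds that change, each at the reactant end of the path, at the transition state and at the product end: C6-O9 0.02, 0.31, 1.07; C6-N7 0.98, 0.53, 0.00; O9-N1 1.00, 0.41, 0.00; N1-N7 1.94, 2.50, 3.00.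

For the three bonds of the list, of the bonds that form or break, O9-N1, which breaks, has come furthest at the transition state, 60% of its change in bond order, and C6-O9, which forms, least, 27%. O9-N1 is the bond of your question, between the methoxy oxygen and the outer nitrogen of the azo group; C6-O9 joins that same oxygen to the imine carbon.

A synchronicity of 1 would mean that the bonds that form or break (C6-O9, C6-N7 and O9-N1) have all gone through the same share of their change in bond order at the transition state; it is 0.81, and the bonds that only change their order are not counted in it.

In e, and once more in the order reactant end of the path, transition state, product end, the labelled atoms bear these IAO charges, at B3LYP-D3(BJ)/def2-SVP: C6 0.25, 0.33, 0.35; N7 -0.11, -0.04, 0.00; N1 0.07, 0.09, 0.00; O9 -0.30, -0.47, -0.34.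

O9 is the oxygen that bears the methyl group on both sides of the drawing, with N1 beside it in the reactant and C6 beside it in the product, and of the three places it is at the transition state that O9 is most negative: by 0.17 e against the reactant end of the path, by 0.13 e against the product end.

Taken together, the labelled atoms bear more charge, whatever its sign, at the transition state than at either end of the path.

Reactant end of the path, transition state, product end: in that order, the sum of the Wiberg orders of the changing bonds that end at one atom: O9 (C6-O9 and O9-N1): 1.02, 0.72, 1.07, the transition state's the lowest of the three.

Where a labelled atom with two or more changing bonds is more negative at the transition state than at either end of the path, the sum of these bonds' orders is lowest at the transition state, by 0.10 or more against both ends, in 95 of every 100 such atoms in the steps computed for this set as this one was, neither lowest nor highest by that much in 5, and highest in 0; O9 belongs to the 95 with the lowest sum at the transition state.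

For the passage of the methoxy group from nitrogen to carbon, with dinitrogen set free, the calculation gives a barrier in electronic energy above the minimum at the reactant end of the path at ωB97M-V/def2-TZVP//B3LYP-D3(BJ)/def2-SVP in the gas phase that comes to 32.7 kcal/mol.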